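`Clc1ccc([C:1]2=[CH:7][CH2:9][S:2][CH:8]=[CH:5]2)cc1>>Clc1ccc(/[C:1]([CH:7]=[CH2:9])=[CH:5]/[CH:8]=[S:2])cc1`

`[CH:1]1=[CH:7][CH2:9][S:2][CH:8]=[CH:5]1>>[CH:1](/[CH:7]=[CH2:9])=[CH:5]/[CH:8]=[S:2]`

One class holds both reactions shown: taken from left to right as drawn, either one is a six-electron ring opening of a 2H-thiopyran, in which the bond from sulfur to the saturated ring carbon breaks, to an open-chain thiocarbonyl compound with a cis middle double bond.

In both the 4-chlorophenyl member and the hydrogen member, the left-hand side is a six-membered ring of one sulfur atom and five carbon atoms. Read round the ring, its atoms run C1, C7, C9, S2, C8, C5 and back to C1, and C9 is the saturated carbon, a methylene between C7 and S2. The right-hand side is an open chain of these six atoms in the sequence C9, C7, C1, C5, C8, S2, with a methylene end at C9 and a thiocarbonyl end at S2. The S2-C9 bond of the left-hand side is gone on the right-hand side, and this opens the ring. S2-C8, C9-C7 and C1-C5, all drawn single on the left-hand side, are double bonds on the right-hand side. C7-C1 and C5-C8, drawn double on the left-hand side, are single bonds on the right-hand side. The one group changed stands on C1 on both sides: a 4-chlorophenyl ring in the 4-chlorophenyl member, a hydrogen atom in the hydrogen member. The group therefore sits directly on an atom whose bonds change, and on each side C1 lies two bonds from C9 and three bonds from S2.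

One definition serves both members: right-hand side less left-hand side, taken between the reactant and the product, each at its lowest located minimum; two reaction energies within 1.0 kcal/mol of each other are too close to call; otherwise the more negative one is named as the lower; only the level changes; the reaction energies stay electronic and in the gas phase; the structures of reactants and products were optimised once, at B3LYP-D3(BJ)/def2-SVP, and both levels use them. Taken at M06-2X/def2-TZVP, the reaction energy is 18.3 kcal/mol in the 4-chlorophenyl member's case and 16.9 kcal/mol in the hydrogen member's; the hydrogen member's reaction energy is the lower of the two, by 1.4 kcal/mol. At ωB97M-V/def2-TZVP, 19.7 kcal/mol is computed as the reaction energy of the 4-chlorophenyl member, 18.2 kcal/mol as that of the hydrogen member; the hydrogen member's reaction energy is the lower of the two, by 1.5 kcal/mol. Subtracting the 4-chlorophenyl member's reaction energy from the hydrogen member's gives the energy of a formal exchange: the hydrogen member's reaction forwards, the 4-chlorophenyl member's backwards. Between M06-2X/def2-TZVP and ωB97M-V/def2-TZVP the shifts in reaction energy are +1.4 kcal/mol for the 4-chlorophenyl member, +1.3 kcal/mol for the hydrogen member: the difference goes from -1.4 kcal/mol to -1.5 kcal/mol, a change of 0.1 kcal/mol. From 242 reactions of this class 263 pairs were formed and counted: a reaction energy shifts by 1.4 kcal/mol in the median, a difference by 0.3 kcal/mol (sizes only); eight in ten differences change by 0.5 kcal/mol at most; a lower member can be named at M06-2X/def2-TZVP in 221 pairs: at ωB97M-V/def2-TZVP the same member is lower in 217, the other in none, and the call is too close in 4; that count includes this pair. On a further pair from this class, take the difference at ωB97M-V/def2-TZVP to be its value at M06-2X/def2-TZVP: within 0.5 kcal/mol of that value eight times out of ten; in 217 of the 221 ranked pairs the lower member stays the same; single reaction energies are shifted at least twice as much, 1.4 kcal/mol against 0.3 kcal/mol in the median; what is measured is the change of level, not the error of either level. In this pair the difference changes by 0.1 kcal/mol, within the rule's 0.5 kcal/mol; the ranking is the same both times: the hydrogen member lies lower at M06-2X/def2-TZVP and at ωB97M-V/def2-TZVP.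

How often such an estimate holds was counted on some computed cases of the class; for further cases it may hold less often.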